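`COC[CH2:2]/[CH:1]=[CH:5]\[CH:11]=[CH:7]/[CH:4]=[CH2:10]>>COC/[CH:2]=[CH:1]/[CH:5]=[CH:11]\[CH:7]=[CH:4]/[CH3:10]`

`NC(=O)[CH2:2]/[CH:1]=[CH:5]\[CH:11]=[CH:7]/[CH:4]=[CH2:10]>>NC(=O)/[CH:2]=[CH:1]/[CH:5]=[CH:11]\[CH:7]=[CH:4]/[CH3:10]`

Read from left to right, both reactions drawn here are of one class: each is a [1,7]-sigmatropic hydrogen shift.

The single change between the two structures is the group on C2: the methoxymethyl member carries a methylene bearing a methoxy group there, and the carbamoyl member carries a carbonyl carbon bearing an amino group. Everything else in the two drawings is the same, atom for atom. Each molecule is an open chain with three conjugated double bonds, C1-C5, C11-C7 and C4-C10, and a saturated carbon, C2, joined to C1. That carbon holds H2, and the chain ends in the methylene carbon C10. Seven carbons, from C2 to C10, take part in the shift. In both members H2-C2 breaks and H2-C10 forms. Along the chain C2-C1, C5-C11 and C7-C4 each rise to a double bond, while C1-C5, C11-C7 and C4-C10 each drop to a single bond. The changed group stands directly on a reacting atom: C2 is the carbon that gives up H2, and the group stays attached to it throughout. The products are again open chains with three conjugated double bonds, now running from C2 to C4. C10 has become a methyl end, and C2 is a doubly bonded carbon carrying the methoxymethyl or carbamoyl group.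

Which barrier is the lower is said only for gaps over 1.0 kcal/mol; the two barriers have one kind of zero: the reactant at its lowest located minimum; each structure is the one optimised in the gas phase, and the solvent model is laid on it by a single point; electronic energy and the level B3LYP-D3(BJ)/def2-SVP hold for every barrier here.

In the gas phase the calculation gives 19.9 kcal/mol for the methoxymethyl member and 18.9 kcal/mol for the carbamoyl member; the gap, 1.0 kcal/mol, is too close to call.

In a conductor-like polarizable continuum model of acetonitrile one finds a barrier of 20.7 kcal/mol for the methoxymethyl member and of 18.7 kcal/mol for the carbamoyl member; between the two lies a gap of 2.0 kcal/mol, the carbamoyl member being the lower.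

With the change of medium the methoxymethyl member's barrier moves by +0.8 kcal/mol and the carbamoyl member's by -0.2 kcal/mol; the gap, the carbamoyl member's barrier less the methoxymethyl member's, goes from -1.0 kcal/mol to -2.0 kcal/mol: a move of 1.0 kcal/mol.

For the 164 pairs counted in this class, which 66 reactions make up, the same change of medium moves a barrier by 0.5 kcal/mol in the median and a pair's gap by 0.1 kcal/mol, sizes without sign; eight of ten gaps move by 0.5 kcal/mol or less; of the 102 pairs whose gap is called in the gas phase, the order is kept in the conductor-like model of acetonitrile by 95, turned round by none and too close to call for 7; this pair is among those counted.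

If a further pair of this class is in question, the estimate of the gap in the conductor-like model of acetonitrile is the gap in the gas phase, to within 0.5 kcal/mol in eight cases of ten; against a gap's 0.1 kcal/mol, a barrier's own median move is 0.5 kcal/mol: twice as much or more; what is counted is how the change of medium carries through a pair, not the error of the continuum model.

The gap of this pair moves by 1.0 kcal/mol, which lies beyond the 0.5 kcal/mol of eight in ten; the order of the two is too close to call in the gas phase and called in the conductor-like model of acetonitrile, with the carbamoyl member the lower.

How often such an estimate holds was counted on some computed cases of the class; for further cases it may hold less often.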